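Notes to self, groups at the reacting atoms, read off `C[c:10]1[n:1][n:5][cH:6][n:8][n:2]1.C/[CH:9]=[CH:4]/[N+](=O)[O-]>>C[C@@:10]12[N:1]=[N:5][C@@H:6]([N:8]=[N:2]1)[C@@H:9](C)[C@@H:4]2[N+](=O)[O-]`: the azine carries a methyl group on C10 and a hydrogen on C6, and the alkene carries a nitro group on C4 and a methyl group on C9.

The step drawn here, read from left to right, is a Diels-Alder reaction of an azine with an alkene.

The azine is a six-membered ring of C10, N1, N5, C6, N8 and N2. Its four nitrogens come in two adjacent pairs, N1 next to N5 and N2 next to N8, and its two carbons stand opposite each other. C10 and C6 are the reacting ring carbons, and each has two ring nitrogens as neighbours: N1 and N2 on C10, N5 and N8 on C6. The alkene is drawn trans: C4 and C9 share the double bond, each holds one hydrogen, and the nitro group and the methyl group stand on opposite sides of that double bond. The nitro group has a formal plus charge on its nitrogen and a formal minus charge on one oxygen, and none of its bonds is among those that change.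

Two bonds form. C10-C4 forms between the ring carbon with the methyl group and the alkene carbon with the nitro group. C6-C9 forms between the ring carbon with the hydrogen and the alkene carbon with the methyl group. C4-C9 drops to a single bond. On the C10 side of the ring, C10-N1 drops to a single bond and C10-N2 drops to a single bond. On the C6 side, N5-C6 drops to a single bond and N8-C6 drops to a single bond. Between those two sides, N1-N5 rises to a double bond and N2-N8 rises to a double bond.

New in the product is a bicyclic skeleton: C10 and C6 are bridgeheads joined by three two-atom bridges, namely N1 and N5, N2 and N8, C4 and C9. C10 keeps its methyl group, C6 its hydrogen, C4 its nitro group and C9 its methyl group, and all four carbons are drawn as stereocentres.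

Counted from the separated molecules; in this class two molecules meet at the saddle point; all at B3LYP-D3(BJ)/def2-SVP, geometries and harmonic frequencies too, as ideal gases at 298.15 K and 1 atm each.

From electronic to Gibbs free energy a barrier adds three changes: zero-point energy, thermal enthalpy, and entropy times minus the temperature.

A correction of +17.3 kcal/mol leads from 12.7 kcal/mol in electronic energy to 30.0 kcal/mol in free energy.

By itself the entropy term is +16.5 kcal/mol: two molecules that moved freely are one unit at the saddle point, and that motion is now vibration.

In the 223 reactions counted for this class the median correction is +16.0 kcal/mol, four in five from +15.1 kcal/mol to +17.0 kcal/mol; here it lies over that range.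

Among these reactions a correction of +16.0 kcal/mol brought the electronic barrier to the one in free energy, within a margin of 1.0 kcal/mol, in at least four cases in five.

For this reaction the sum is 28.7 kcal/mol, the computed barrier 30.0 kcal/mol: a gap of 1.3 kcal/mol, outside the margin.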